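The three-membered ring of `C[C:2]1(C)O[C:6]1(N)[OH:4]` consists of C2, C6 and one oxygen atom. C2 bears two methyl groups. C6 bears an amino group and a hydroxyl group, whose oxygen is O4 and whose hydrogen is H4. The other reactant, `[NH:5]=[CH2:3]`, is an imine: its methylene end, C3, is doubly bonded to the nitrogen N5. The reaction as drawn is `C[C:2]1(C)O[C:6]1(N)[OH:4].[NH:5]=[CH2:3]>>C[C:2](C)(O[C:6](N)=[O:4])[CH2:3][NH2:5]`. Reading the two sides against each other, two bonds form, C2-C3 and N5-H4, and two bonds break, C2-C6 and O4-H4. C6-O4 rises to a double bond and C3-N5 drops to a single bond. The ring oxygen stays bound to both C2 and C6, so the three-membered ring opens into a chain. C2 ends up bound to the two methyl groups, the ring oxygen and C3. C6 keeps its amino group and the ring oxygen. H4 moves from O4 to N5. The reacting atoms C2, C3, N5, H4, O4 and C6 make up a ring of six atoms in the transition state.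

The forecaster reasoned that the lone pairs of the groups on C6 would assist the loosening of C2-C6. It reasoned that the carbonyl taking shape at C6 would help as well. It mistakenly assumed that the two methyl groups on C2 should stabilize any partial charge developing at that carbon; methyl groups stabilize a positive charge, but generally not a negative one. The imine nitrogen should be a decent proton acceptor, so the transfer of H4 should accompany the formation of C2-C3 and should not lead it. From these structures one would expect C2-C6 to stretch first, and C2 should reach C3 only once it is largely free. H4 should slide to N5 in that same later phase. The forecaster pictured a path in two stages through a single saddle point, and it expected that saddle point to be central. The forecaster argued that a carbon-carbon bond would have to break and that C2 would be a weak nucleophile. It expected the opening of the ring and the donor groups to temper the barrier.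

Now the path itself, from the reactant end onward. For the energies, what follows is electronic energy at B3LYP-D3(BJ)/def2-SVP in the gas phase wherever nothing else is named, with each barrier counted from the complex of the two partners. For the bonds, the bond orders are of Wiberg's kind, in the IAO basis. How high does the saddle point of this step lie? The calculation finds a barrier of 31.0 kcal/mol in electronic energy above the complex of the two partners at B3LYP-D3(BJ)/def2-SVP in the gas phase. Beside it stands a barrier of 36.7 kcal/mol in electronic energy above the complex of the two partners at ωB97M-V/def2-TZVP//B3LYP-D3(BJ)/def2-SVP in the gas phase. The blind forecast of 28.0 kcal/mol for the barrier in electronic energy above the complex of the two partners at B3LYP-D3(BJ)/def2-SVP in the gas phase was 3.0 kcal/mol too low.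

Where on the path does this saddle point lie? The transition state comes at 23% of the stretch of the path in which the bonds change. The blind forecast that the transition state would be central holds: judged by how far the bond changes have come, the transition state is central. How do the two bonds to H4 compare at this place? At the transition state, O4-H4 and N5-H4 are about equally far along. Set against the ring bond, O4-H4 is further along than C2-C6 at the transition state. Set against the new carbon-carbon bond, at the transition state, N5-H4 is further along than C2-C3.

The next place to inspect lies beyond the saddle point. The atoms to watch there are C2, bound to C6 and reaching for C3, and H4, placed between O4 and N5. 49% into the stretch of the path in which the bonds change, the electronic energy at B3LYP-D3(BJ)/def2-SVP in the gas phase stands at 18.1 kcal/mol above the complex of the two partners; C2-C3 is 2.34 Å long (bond order 0.54), N5-H4 is 1.03 Å long (0.83), C2-C6 is 1.98 Å long (0.18), O4-H4 is 1.82 Å long (0.07).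

Do the bonds change together or one after the other? Along the path N5-H4 changes before C2-C3, and along the path O4-H4 changes before C2-C3. In numbers, O4-H4 reaches half of its change at 19% of the stretch of the path in which the bonds change, and N5-H4 reaches half of its change at 19% of that stretch. The forecast that H4 would move in a later phase, without leading the formation of C2-C3, does not hold. On the ring bond and the new carbon-carbon bond, the blind forecast that C2-C6 would change before C2-C3 along the path has the numbers leaning its way: the bond orders beyond the saddle point put C2-C6 ahead, though the lead is not wide enough on every measure for a firm call. The forecast that the path would run in two stages does not hold: along the path the bonds change in one stage.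

One more place on the path remains to be looked at. The atoms to watch there are C2 and C3, and the question is what is left between C2 and C6 and between O4 and H4. 99% into the stretch of the path in which the bonds change, the electronic energy at B3LYP-D3(BJ)/def2-SVP in the gas phase stands at 16.9 kcal/mol below the complex of the two partners; C2-C3 is 1.79 Å long (bond order 0.86), N5-H4 is 1.02 Å long (0.90), C2-C6 is 2.22 Å long (0.03), O4-H4 is 2.07 Å long (0.02). At 99% of that stretch the path is not yet at its end: the energy there lies 36.4 kcal/mol above the minimum at the product end of the path. For the whole step, the calculation gives a reaction energy of -53.3 kcal/mol in electronic energy between the minima at the two ends of the path at B3LYP-D3(BJ)/def2-SVP in the gas phase.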